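`C[CH:1]=[O:9].C/[N:6]=[CH:7]\N`

Four atoms carry everything that changes here: C1, O9, C7 and N6, and at the saddle point they form a ring of four atoms. The two molecules that bring them are `C[CH:1]=[O:9]` and `C/[N:6]=[CH:7]\N`. In the aldehyde, C1 is joined to O9 by a double bond and bears a methyl group. In its partner, N6 is joined to C7 by a double bond; N6 bears a methyl group and C7 an amino group. The product is `C[N:6]1[CH:1](C)[O:9][CH:7]1N`. Reading from one side to the other, N6-C1 forms and C7-O9 forms. C1-O9 drops to a single bond, and C7-N6 drops to a single bond as well. That much the drawings tell.

What they do not tell is the height of the saddle point, and a sceptic has to ask at once: a height by which method, and counted from where? The convention comes before any energy: unless something else is named, an energy here is an electronic energy at B3LYP-D3(BJ)/def2-SVP in the gas phase, and a barrier is counted from the separated molecules. The saddle point and the minima on both sides were optimised at B3LYP-D3(BJ)/def2-SVP, and each other level is a single point on those structures.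

How much does the number depend on the level that is named with it? Take away the dispersion term and keep everything else: in electronic energy in the gas phase, the change from B3LYP-D3(BJ)/def2-SVP to B3LYP/def2-SVP//B3LYP-D3(BJ)/def2-SVP raises the barrier, counted from the separated molecules, by 4.7 kcal/mol. What does the next level do? Here in electronic energy in the gas phase, the change from B3LYP-D3(BJ)/def2-SVP to M06-2X/def2-TZVP//B3LYP-D3(BJ)/def2-SVP raises the barrier, counted from the separated molecules, by 3.4 kcal/mol. And the remaining one? For it, in electronic energy in the gas phase, the change from B3LYP-D3(BJ)/def2-SVP to ωB97M-V/def2-TZVP//B3LYP-D3(BJ)/def2-SVP raises the barrier, counted from the separated molecules, by 2.1 kcal/mol.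

With the shifts known, what is still missing is the set of heights themselves, each tied to its own name. For this one saddle point, the barrier in electronic energy above the separated molecules in the gas phase, always with the saddle point and the minima on both sides as optimised at B3LYP-D3(BJ)/def2-SVP, comes to 25.0 kcal/mol at B3LYP-D3(BJ)/def2-SVP, 29.7 kcal/mol at B3LYP/def2-SVP, 28.4 kcal/mol at M06-2X/def2-TZVP and 27.1 kcal/mol at ωB97M-V/def2-TZVP.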